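How high is the barrier for the rearrangement `C1CC1[C@@H:1]([C:8]#[CH:9])[O:4][CH:7]=[CH2:3]>>C1CC1[CH:1]=[C:8]=[CH:9][CH2:3][CH:7]=[O:4]`, and what should I allow for on a next step of its kind?

Start with the two bonds at stake: C3-C9 forms and O4-C1 breaks. As drawn, from left to right, this step is a propargyl Claisen-type [3,3]-sigmatropic rearrangement to an allene.

Now take the reactant group by group. C1 bears one hydrogen, and the drawn structure marks it as a stereocentre. It also carries a cyclopropyl ring, the alkyne carbon C8 and the ether oxygen O4. C8 is triple-bonded to C9, the terminal alkyne carbon with its one hydrogen. On the other side of O4 stands a vinyl group: C7 bears one hydrogen and is double-bonded to C3, the methylene end with two hydrogens. The two ends of this chain, C3 and C9, are the carbons that have to meet. Counting along the chain from C3 gives C7, O4, C1, C8 and C9. At the saddle point these reacting atoms, C3 included, form a ring of six atoms.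

Four further bonds change order as drawn. C7-O4 rises to a double bond and C3-C7 drops to a single bond. C7 is now the carbon of an aldehyde group and keeps its hydrogen, and C3 is a methylene joined to C7 and C9. C1-C8 rises to a double bond and C8-C9 drops to a double bond. C8 is now the central carbon of an allene, with C1 and C9 at its ends, each bearing one hydrogen. C1 keeps its cyclopropyl ring.

Counted from the reactant at its lowest located minimum: electronic energies, gas phase, geometries from B3LYP-D3(BJ)/def2-SVP throughout. The barrier of this step: 24.6 kcal/mol at B3LYP-D3(BJ)/def2-SVP; 30.0 kcal/mol at ωB97M-V/def2-TZVP; the move, +5.4 kcal/mol. Eight of ten of the 112 steps of its class computed alike show a move between +4.0 kcal/mol and +6.5 kcal/mol, with a median of +4.7 kcal/mol: this step lies inside that span. What to allow for on a next step of this class computed alike: 1.8 kcal/mol around the barrier at B3LYP-D3(BJ)/def2-SVP with the class's median added, as in eight of ten or more of these steps. On this step itself 24.6 kcal/mol with the median added gives 29.3 kcal/mol, 0.7 kcal/mol from the 30.0 kcal/mol at ωB97M-V/def2-TZVP: within that allowance; taken as it is, the barrier at B3LYP-D3(BJ)/def2-SVP misses that at ωB97M-V/def2-TZVP by 5.4 kcal/mol; this step is itself among the 112 steps counted.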